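Every bond we draw at the start stays in place at the end, and the ring skeleton of each molecule comes through the step untouched. We put up `CN(C)c1ccc2c(c1)n[c:7](N)[c:1](-[c:2]1[cH:3]sc3ccc[cH:5][c:8]31)[cH:4]2`, case A, and beside it `CN(C)c1ccc2c(c1)n[c:11](N)[c:13](-[c:10]1[cH:9]oc3ccc[cH:16][c:12]31)[cH:15]2`, case B. Each holds a quinoline bearing a dimethylamino group on its benzene ring and an amino group on the carbon bonded to the ring nitrogen. In each the step is a rotation around the bond that joins two aromatic rings, by way of the flat form. On the quinoline side the axis starts from the same place in each drawing, a ring carbon flanked by an amino-bearing carbon and a hydrogen-bearing carbon. A neural network potential named OrbMol v2 produced structures and energies. On the far side of the axis, case A carries a benzothiophene joined through C2, and case B carries a benzofuran joined through C10. The difference at the moving part is the ring heteroatom: sulfur bonded to C3 in case A, oxygen bonded to C9 in case B.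

We begin with the benzothiophene. Next to the axis of case A, C7 bears an amino group, C4 bears a hydrogen, C8 belongs to a fused ring and C3 bears a hydrogen. Which atoms meet as the rings come into line? In the flat form of case A C8 lines up with C4, and C3 with C7. How far must the axis turn? The twist about C2-C1 of case A goes from about 55° at the outset to 3° at the top and to about 55° at the finish. We mark H5 on the benzene carbon bonded to C8, and H4 on C4, and we watch that pair. Where C8 of case A passes C4, H5···H4 closes to 1.72 Å at the top. Gas-phase electronic energy is meant, counted from the starting minimum. We write a climb of 11.5 kcal/mol to the saddle point for case A on the board. One starting conformer of each molecule was followed. The end minus the start of case A comes to 0.1 kcal/mol, and the two count as level. The potential imitates ωB97M-V/def2-TZVPD.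

Now the benzofuran, on the same reading, label by label. Next to the axis of case B, C9 bears a hydrogen, C12 belongs to a fused ring, C15 bears a hydrogen and C11 bears an amino group. Here the labels change and the pattern of neighbours stays: the hydrogen-bearing C9 stands where C3 stood, and the fused-ring C12 stands where C8 stood. In the flat form of case B C12 lines up with C15, and C9 with C11. At the outset the twist about C10-C13 of case B is about 45°, at the top 10°, at the finish about 45°. H16 sits on the benzene carbon bonded to C12, and H15 sits on C15, the pair we track on this edge. On the edge where C12 of case B faces C15, the closest contact at the top is H16···H15 at 1.86 Å. We add a 6.1 kcal/mol barrier for case B beneath the earlier figure. The end of case B lies at 0.0 kcal/mol against the start, which counts as level. Each molecule has a single computed saddle point here, and others may exist. We set the columns side by side, the benzothiophene on the left and the benzofuran on the right. Case A has the higher barrier, 5.4 kcal/mol above that of case B. Our drawings still carry sulfur in case A and oxygen in case B, bonded to C3 and C9. These are different molecules, so a gap in barrier need not come from the axis alone.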